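`O=[C:3]1[CH:8]=[C:2](c2c(F)c(F)c(F)c(F)c2F)[CH2:6]1`

Note to self: read this one with the structures in view. C3 carries the carbonyl oxygen. C8, its neighbour in the ring, is a vinyl carbon with one hydrogen. C2 is the other end of that ring double bond, and it carries the pentafluorophenyl group. C6 is a methylene, bonded to C2 on one side and to C3 on the other. The carbocycle that holds the carbonyl group has four members. The aryl group therefore stands on a carbon next to C6 and next to C8, and C2 has no bond to C3. The aryl ring has six carbons, five of them with fluorine, and it is drawn alike on both sides. The reaction as drawn: `O=[C:3]1[CH:8]=[C:2](c2c(F)c(F)c(F)c(F)c2F)[CH2:6]1>>O=[C:3]=[CH:8][C:2](c1c(F)c(F)c(F)c(F)c1F)=[CH2:6]`. As drawn, from left to right, this step is an electrocyclic ring opening of a cyclobutenone to a vinylketene.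

Bookkeeping from the drawings. C3-C6 breaks. C3-C8 rises to a double bond, so C3 ends up with two double bonds, one to oxygen and one to C8. C2-C6 rises to a double bond, which makes C6 a terminal methylene. C8-C2 drops to a single bond. The aryl group stays on C2, the oxygen stays on C3, and C8 keeps its hydrogen. Read from left to right, the ring is gone and an open chain remains, running from C6 through C2 and C8 to C3 and on to the oxygen.

Now for the path itself, with its conventions noted. What follows is electronic energy at B3LYP-D3(BJ)/def2-SVP in the gas phase wherever nothing else is named, with each barrier counted from the minimum at the reactant end of the path. By bond order is meant the Wiberg bond order in the IAO basis.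

The bond to watch is C3-C6. The point at 24% of the stretch of the path in which the bonds change has an electronic energy at B3LYP-D3(BJ)/def2-SVP in the gas phase of 16.6 kcal/mol above the minimum at the reactant end of the path, with 1.84 Å for C3-C6 (bond order 0.76). Where on the path does C3-C6 pass the midpoint of its change? C3-C6 has made half of its change by 52% of the stretch of the path in which the bonds change. Where does the transition state lie? The transition state lies at 58% of that stretch. The path has a single stage. How far has C3-C6 changed in bond order at that saddle point? At the transition state the breaking bond stands at 58% of its change in bond order; under 40% counts as early and over 60% as late, so it is central; the per cent of the stretch measures something else, the place on the way. How high is the climb to the transition state? The calculation gives a 27.4 kcal/mol barrier in electronic energy above the minimum at the reactant end of the path at B3LYP-D3(BJ)/def2-SVP in the gas phase. Beside it stands a 30.0 kcal/mol barrier in electronic energy above the minimum at the reactant end of the path at ωB97M-V/def2-TZVP//B3LYP-D3(BJ)/def2-SVP in the gas phase.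

Back to C3-C6: the point at 73% of the stretch of the path in which the bonds change has an electronic energy at B3LYP-D3(BJ)/def2-SVP in the gas phase of 24.8 kcal/mol above the minimum at the reactant end of the path, with 2.23 Å for C3-C6 (bond order 0.26). From the point at 73% of that stretch the energy has 22.2 kcal/mol yet to fall to the minimum at the product end of the path. The calculation arrives at a reaction energy of 2.6 kcal/mol in electronic energy between the minima at the two ends of the path at B3LYP-D3(BJ)/def2-SVP in the gas phase.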